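`N/[CH:6]=[N:2]/C[C:8](=O)[OH:7]`

What has to be made and broken among C6, N2, C8 and O7 in `N/[CH:6]=[N:2]/C[C:8](=O)[OH:7]>>N[C@H:6]([N:2]1C[C:8]1=O)[OH:7]`?

A carbon-nitrogen bond forms, a carbon-oxygen bond forms, a carbon-oxygen bond breaks and a carbon-nitrogen double bond becomes a single bond: this step and the other members of its class, steps that start from one molecule, taken from a public data set and computed anew, share this pattern of bonds. The class takes in which changing bonds share an atom and leaves out all else in a structure; in size the members go up to 9 non-hydrogen atoms.

What is the reactant? It is one open-chain molecule, an amidine joined through N2 to a carboxylic acid. C6 bears an amino group and a hydrogen and is double-bonded to N2. N2 carries a methylene group, which links it to C8, the carboxyl carbon. C8 bears a carbonyl oxygen and the hydroxyl group of O7.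

Where does the hydroxyl group end up? C8-O7 breaks and C6-O7 forms, which carries O7 with its hydrogen over to C6. What takes its place on C8? C8-N2 forms, and C6-N2 drops to a single bond. At the saddle point the reacting atoms C6, N2, C8 and O7 form a ring of four atoms.

What is new in the product? It has a three-membered ring of N2, the methylene carbon and C8, with C8 as its carbonyl carbon. C6 now bears the amino group, the hydroxyl group, a hydrogen and N2, and it is a stereocentre as drawn.

Electronic energies in the gas phase, barriers from the minimum at the reactant end of the path; both levels on geometries from B3LYP-D3(BJ)/def2-SVP.

The barrier of this step: 75.2 kcal/mol at B3LYP/def2-SVP; 74.3 kcal/mol at B3LYP-D3(BJ)/def2-SVP; the move, -0.9 kcal/mol. Over 74 steps of the class, computed alike, that change has a median of -0.4 kcal/mol; its middle eight tenths run from -1.6 kcal/mol to +0.2 kcal/mol: this step lies inside that span. The class's median move is small, -0.4 kcal/mol, so it is the allowance that counts; for a next step computed alike expect the barrier at B3LYP-D3(BJ)/def2-SVP within 1.2 kcal/mol of its barrier at B3LYP/def2-SVP plus the class's median: the sum lay that near in eight of ten or more of the steps counted. Taken as it is, this step's barrier at B3LYP/def2-SVP misses the one at B3LYP-D3(BJ)/def2-SVP by 0.9 kcal/mol; the class's median added gives a sum of 74.8 kcal/mol, 0.5 kcal/mol away: within the allowance. This step is one of the 74 steps counted.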